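Student: How high is the barrier of this step, `C[Si](C)(C)Oc1cc[n:1]cc1.[CH2:6]1[O:8][O:9]1>>C[Si](C)(C)Oc1cc[n+:1]([O-:8])cc1.[CH2:6]=[O:9]`, and how far does that number differ from one level of theory to another?

Tutor: Start with the bonds that have to be made and broken. N1-O8 forms, O8-O9 breaks and O8-C6 breaks. Look at what that does to each molecule. In `[CH2:6]1[O:8][O:9]1` the three ring atoms are C6, O8 and O9, and O8 is bonded to both of the others. Both of those bonds are lost, so O8 leaves the ring and ends up on N1. C6 and O9 stay bonded to each other, and O9-C6 rises to a double bond, which gives `C=O`. N1 sits in the six-membered ring of `C[Si](C)(C)Oc1cc[n:1]cc1`. In `C[Si](C)(C)Oc1cc[n+:1]([O-:8])cc1` it bears a formal plus charge and O8 a formal minus charge. The oxygen with the trimethylsilyl group, opposite N1 on that ring, is drawn alike on both sides.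

The step drawn here, read from left to right, is an oxidation of a pyridine at nitrogen to its N-oxide by a dioxirane.

The drawing tells us which bonds change, and that is all it tells us. The saddle point and the minima on both sides were optimised at B3LYP-D3(BJ)/def2-SVP in gas phase, and every other level here is a single point on those geometries. Two questions stand open. How high does the saddle point lie above the separated molecules? And what is the energy of the whole step, from the two reactants to the two products?

Energies are given in electronic energy at B3LYP-D3(BJ)/def2-SVP in the gas phase and a barrier is counted from the separated molecules, unless something else is named. Let us begin with the level of the geometries. For the climb to the saddle point the calculation arrives at an 8.0 kcal/mol barrier at B3LYP-D3(BJ)/def2-SVP in the gas phase, in electronic energy, above the separated molecules. The whole step comes out with a -31.7 kcal/mol reaction energy at B3LYP-D3(BJ)/def2-SVP in the gas phase, in electronic energy, between the separate, relaxed molecules of the two sides.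

Now leave the structures as they are and take the next level. What does the saddle point cost there? The answer is a 22.6 kcal/mol barrier at M06-2X/6-31G(d)//B3LYP-D3(BJ)/def2-SVP in the gas phase, in electronic energy, above the separated molecules. From B3LYP-D3(BJ)/def2-SVP to M06-2X/6-31G(d)//B3LYP-D3(BJ)/def2-SVP the barrier, counted from the separated molecules, rises by 14.6 kcal/mol; both barriers are in electronic energy in the gas phase. For the whole step this single point has a -21.7 kcal/mol reaction energy at M06-2X/6-31G(d)//B3LYP-D3(BJ)/def2-SVP in the gas phase, in electronic energy, between the separate, relaxed molecules of the two sides.

The next single point keeps that functional and takes another basis set. Its climb comes out as a 22.6 kcal/mol barrier at M06-2X/def2-TZVP//B3LYP-D3(BJ)/def2-SVP in the gas phase, in electronic energy, above the separated molecules. From B3LYP-D3(BJ)/def2-SVP to M06-2X/def2-TZVP//B3LYP-D3(BJ)/def2-SVP the barrier, counted from the separated molecules, rises by 14.6 kcal/mol; both barriers are in electronic energy in the gas phase. The whole step here carries a -24.4 kcal/mol reaction energy at M06-2X/def2-TZVP//B3LYP-D3(BJ)/def2-SVP in the gas phase, in electronic energy, between the separate, relaxed molecules of the two sides.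

The last single point takes another functional, on the basis set of the geometries' own level. Here the climb is a 16.7 kcal/mol barrier at ωB97X-D/def2-SVP//B3LYP-D3(BJ)/def2-SVP in the gas phase, in electronic energy, above the separated molecules. The whole step stands at a -29.1 kcal/mol reaction energy at ωB97X-D/def2-SVP//B3LYP-D3(BJ)/def2-SVP in the gas phase, in electronic energy, between the separate, relaxed molecules of the two sides. From B3LYP-D3(BJ)/def2-SVP to ωB97X-D/def2-SVP//B3LYP-D3(BJ)/def2-SVP the barrier, counted from the separated molecules, rises by 8.7 kcal/mol; both barriers are in electronic energy in the gas phase. Outside that comparison, ωB97M-V/def2-TZVP, which benchmarks usually find more accurate, gives this step a barrier of 19.0 kcal/mol and a reaction energy of -24.7 kcal/mol on the same geometries.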